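`O=C(c1ccc[c:2]([N:4]=[N+:6]=[N-:8])[n:3]1)C(F)(F)F`

Two groups flank the ring nitrogen N3 of the pyridine `[N-:8]=[N+:6]=[N:4][c:2]1cccc(C(=O)C(F)(F)F)[n:3]1`: the azide group on C2 and the trifluoroacetyl group on the ring carbon at the other side of N3. The reaction as drawn is `O=C(c1ccc[c:2]([N:4]=[N+:6]=[N-:8])[n:3]1)C(F)(F)F>>O=C(c1ccc[c:2]2[n:4][n:6][n:8][n:3]12)C(F)(F)F`, and the structure on its right is `O=C(c1cccc2nnnn12)C(F)(F)F`. The step drawn here, read from left to right, is an azide-tetrazole ring closure.

The left side is a single pyridine carrying a chain of three nitrogen atoms, attached to C2 through N4, with N6 in the middle and N8 at the free end. As drawn, this chain holds a formal positive charge on N6 and a formal negative charge on N8. The right side is a single bicyclic molecule, an isomer of the reactant: a five-membered ring of four nitrogen atoms and one carbon atom is fused to the six-membered ring of the pyridine. The new ring runs through C2, N4, N6, N8 and N3. One bond is new, N3-N8, which joins the free end of the chain to the ring nitrogen and closes the ring. The drawing shows the loss of none of the bonds of the reactant. C2-N4 gains double-bond character, from a single bond outside the ring to a ring bond of the fused system. N3 becomes a ring-fusion atom, bonded to N8 on one side and to the carbon bearing the trifluoroacetyl group on the other. The formal charges of N6 and N8 are absent from the product as drawn.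

Energies, geometries and harmonic frequencies alike come from B3LYP-D3(BJ)/def2-SVP, gas phase; both reaction energies are taken between the reactant and the product, each at its lowest located minimum, the reactant side's energy being taken off the product side's; throughout this class one molecule becomes another. The correction of this step is +0.9 kcal/mol: its reaction energy is 8.5 kcal/mol in electronic energy and 9.4 kcal/mol with zero-point energy. Zero-point energy is what vibrations hold even at absolute zero; the number of molecules stays the same, so no free motion is traded for vibration: the correction comes from vibrations that have grown stiffer or softer. For the 14,077 computed steps of whatever class in which one molecule becomes another, the largest with 26 non-hydrogen atoms, the median of the corrections is 0.0 kcal/mol and four in five fall between -0.9 kcal/mol and +1.8 kcal/mol; without a class to go by, the estimate is the electronic reaction energy itself, give or take 1.8 kcal/mol. +1.0 kcal/mol is the median correction of 401 counted steps of this one class; four in five of them lie from +0.9 kcal/mol to +1.7 kcal/mol; this step's own correction lies at the lower end of that range. On a further step of the class the estimate of the reaction energy with zero-point energy is its electronic reaction energy plus 1.0 kcal/mol, give or take 0.7 kcal/mol, that range's farthest reach from its median; such a margin covers the correction alone and says nothing of how accurate either reaction energy is. This step by the coarser rule: 8.5 kcal/mol unchanged, against 9.4 kcal/mol from the calculation, a gap of 0.9 kcal/mol, inside that rule's margin of 1.8 kcal/mol. The class's rule yields 8.5 kcal/mol plus 1.0 kcal/mol, that is 9.5 kcal/mol, and leaves 0.1 kcal/mol to the computed 9.4 kcal/mol: inside the class's margin of 0.7 kcal/mol; the nearer estimate is the class's.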